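Start with what the forecaster could see, and what it could not. It had the structures, the bonds that change, the level and the medium. It had no energy, no length and no charge from the calculation. You are in the same seat, so look at the step: `[CH3:4][OH:3].CC(C)(C)[C:7](C(F)(F)F)=[O:8]>>[CH2:4]=[O:3].CC(C)(C)[C@H:7](C(F)(F)F)[OH:8]`.

The step drawn here, read from left to right, is an uncatalysed transfer of two hydrogens from an alcohol to a carbonyl group.

Partner A is `[CH3:4][OH:3]`, which bears H3, O3, C4 and H4, and partner B is `CC(C)(C)[C:7](=[O:8])C(F)(F)F`, which bears C7 and O8.

Now read the drawing. H4-C4 and O3-H3 break, while H4-C7 and H3-O8 form. C4-O3 rises to a double bond, and C7-O8 drops to a single bond. C7 carries the tert-butyl group and the trifluoromethyl group.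

What did the forecaster make of this? It pictured one hydrogen moving between two carbons and the other between two oxygens, and it judged that such a transfer would be costly. The forecaster thought that the trifluoromethyl group would make C7 a good hydride acceptor, and it expected a barrier below that of an ordinary ketone.

What about the geometry? The forecaster expected the proton transfer between O3 and O8 to be nearly symmetric. It reasoned that a strong acceptor at C7 would leave the forming H4-C7 bond the longer of the two. The forecaster concluded that a step close to thermoneutral would have a central transition state.

Now turn to the calculation. Here the level is ωB97X-D/def2-TZVP//B3LYP-D3(BJ)/def2-SVP in the gas phase, energies are told in electronic energy and a barrier is measured from the separated molecules, save where something else is named.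

How high is the climb? On the geometries optimised at B3LYP-D3(BJ)/def2-SVP, the saddle point's and those of the minima on both sides, the barrier in electronic energy above the separated molecules in the gas phase comes to 18.6 kcal/mol at B3LYP-D3(BJ)/def2-SVP, 24.8 kcal/mol at M06-2X/6-31G(d), 27.4 kcal/mol at ωB97X-D/6-311+G(d,p), 22.1 kcal/mol at ωB97X-D/def2-SVP and 27.3 kcal/mol at ωB97X-D/def2-TZVP. The blind forecast of 33.0 kcal/mol for the barrier in electronic energy above the separated molecules at ωB97X-D/def2-TZVP//B3LYP-D3(BJ)/def2-SVP in the gas phase turned out 5.7 kcal/mol too high.

Next, the carbon side of the saddle point. What distance does the hydrogen on its way to C7 have? The optimised structure has an H4-C7 distance of 1.34 Å at the transition state. The forecast of 1.42 Å for H4-C7 turned out 0.08 Å too long, which counts as a hit.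

And on the oxygen side? The same geometry has an H3-O8 distance of 1.21 Å. The forecast of 1.20 Å for H3-O8 turned out 0.01 Å too short, which counts as a hit.

You should also follow the two bonds that break. For the carbon-hydrogen bond of partner A, the path opens with an H4-C4 distance of 1.11 Å at the reactant end of the path and comes to an H4-C4 distance of 1.36 Å at the transition state. For its oxygen-hydrogen bond, the path opens with an O3-H3 distance of 0.97 Å at the reactant end of the path and comes to an O3-H3 distance of 1.17 Å at the transition state.

Lengths alone leave a question open, so bring in the electrons. In what follows, by bond order is meant the Wiberg bond order in the IAO basis, by charge the IAO charge, at B3LYP-D3(BJ)/def2-SVP.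

Which way does the charge go? Begin with the frontier orbitals: the gap from the HOMO of partner A to the LUMO of partner B at B3LYP-D3(BJ)/def2-SVP, 5.7 eV, is smaller than the gap from the HOMO of partner B to the LUMO of partner A at B3LYP-D3(BJ)/def2-SVP, 9.0 eV. Then look at the molecules themselves: partner A has given up 0.24 e of charge at the transition state, and partner B has taken up 0.24 e of charge at the transition state.

How far have the bonds come? Take the forming pair: the bond order of H4-C7 at the transition state, 0.46, and that of H3-O8, 0.41, are about the same. Take the breaking pair: the bond order of H4-C4 at the transition state, 0.46, and that of O3-H3, 0.46, are about the same. Across all four, on average the four forming and breaking bonds stand at 50% of their change in bond order at the transition state. The calculation also has a synchronicity of 0.99 at the transition state. H4-C7, H3-O8, H4-C4 and O3-H3 are about equally far along at the transition state.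

The blind forecast that the transition state would be central holds: the transition state is central.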